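Look at the reacting atoms in `O[C@H]1[C@@H]2[N:5]3[C@H:8]1[CH2:6][C@H:2]23>>O[C@@H]([C@@H]1[N:5]=[CH:2]1)[CH:8]=[CH2:6]` and read off what sits on them and beside them: a hydroxyl group stands on the carbon next to C8, and N5 carries three carbons, namely C2, C8 and an unlabelled ring carbon. A class means here the same pattern of bonds that form, break or change their order, between the same elements; its members are steps of two public data sets, computed anew.

What is the reactant? It is a cage of five carbons and one nitrogen, made of three rings, with the hydroxyl group as its one substituent. Which rings are these? Take N5, C2 and the unlabelled carbon bonded to both: these three atoms close a three-membered ring. That unlabelled carbon also binds the carbon bearing the hydroxyl group, which binds C8, and C8 binds N5, so you have a four-membered ring. The third ring is four-membered as well: go round N5, C8, C6 and C2 and you are back at N5. C6 is the methylene carbon of the cage, with two hydrogens, and its two ring neighbours are C2 and C8. C2 and C8 each bear one hydrogen.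

Which bonds change? Two bonds break, C2-C6 and C8-N5, and these two share no atom. C6-C8 rises to a double bond, and C2-N5 rises to a double bond. The hydroxyl-bearing carbon stands beside C8 and keeps its bond to it, and the hydroxyl group takes part in none of these changes. What is new in the product? Both four-membered rings are open. The three-membered ring now holds a carbon-nitrogen double bond, with one hydrogen on C2 and none on N5, and a vinyl group made of C8 and C6 stands on the hydroxyl-bearing carbon, with C6 as its methylene end.

Barriers from the minimum at the reactant end of the path, in electronic energy, in the gas phase, on geometries optimised at B3LYP-D3(BJ)/def2-SVP. This step's barrier reads 78.2 kcal/mol at B3LYP/def2-SVP and 78.0 kcal/mol at B3LYP-D3(BJ)/def2-SVP, a move by -0.2 kcal/mol. The class's own record, 85 steps computed alike: a median move of -0.5 kcal/mol, eight of ten from -0.8 kcal/mol to +0.1 kcal/mol: this step lies inside that span. The class's median move, -0.5 kcal/mol, is small: what counts on a next step of this class computed alike is the allowance: the barrier at B3LYP/def2-SVP with the median added came within 0.6 kcal/mol of the barrier at B3LYP-D3(BJ)/def2-SVP in eight of ten or more of these steps. This step's own sum, 77.7 kcal/mol, misses its barrier at B3LYP-D3(BJ)/def2-SVP by 0.3 kcal/mol: within the allowance; without the median added the miss is 0.2 kcal/mol; this step is one of the 85 steps counted.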